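Begin with what the drawing settles, and nothing more. The bromo member runs `Br[C:2]#[N+:3][O-:6].COB(OC)[C:1]#[CH:9]>>COB(OC)[c:1]1[c:2](Br)[n:3][o:6][cH:9]1`, and the methyl member runs `C[C:2]#[N+:3][O-:6].COB(OC)[C:1]#[CH:9]>>COB(OC)[c:1]1[c:2](C)[n:3][o:6][cH:9]1`. Both start from the same alkyne, `[CH:9]#[C:1]B(OC)OC`, with the boronic ester on C1 and a hydrogen on C9. The partner is a nitrile oxide in each case, and the one thing changed is the group on C2: bromine in one member, a methyl group in the other. That group stands directly on a reacting atom. Two bonds form, C2-C1 at that end and O6-C9 at the other. The drawn product is a five-membered isoxazole.

From the structures alone, what should the swap do? The forecaster reasoned that bromine would pull down both frontier orbitals of the dipole. It argued that this would tighten the gap for the dipole accepting from the alkyne and make the bromo compound the more reactive dipole. The forecaster thought that a methyl group would push those orbitals up and stabilize the nitrile oxide in its ground state. The forecaster concluded that the bromo member would have the lower barrier, and it guessed a definite size for the gap.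

What follows is electronic energy at ωB97M-V/def2-TZVP on geometries from B3LYP-D3(BJ)/def2-SVP in the gas phase, with each barrier counted from the separated molecules, wherever nothing else is named. On the order of the two members, the blind forecast that the bromo member would have the lower barrier holds: the barrier in electronic energy above the separated molecules at ωB97M-V/def2-TZVP//B3LYP-D3(BJ)/def2-SVP in the gas phase for the bromo member, 9.2 kcal/mol, is lower than that for the methyl member, 11.9 kcal/mol. In the calculation, the barrier in electronic energy above the separated molecules at ωB97M-V/def2-TZVP//B3LYP-D3(BJ)/def2-SVP in the gas phase of the bromo member lies 2.7 kcal/mol below that of the methyl member. The blind forecast of 2.0 kcal/mol for the gap by which the bromo member would lie below the other, both barriers taken in electronic energy above the separated molecules at ωB97M-V/def2-TZVP//B3LYP-D3(BJ)/def2-SVP in the gas phase, came out 0.7 kcal/mol too small, which counts as a hit. The method that supplied the geometries has its own barriers: the barrier in electronic energy above the separated molecules at B3LYP-D3(BJ)/def2-SVP in the gas phase for the bromo member, 4.9 kcal/mol, is lower than that for the methyl member, 8.3 kcal/mol.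

Next, the transition states themselves. The bond orders are of Wiberg's kind, in the IAO basis and the charges are IAO charges, at B3LYP-D3(BJ)/def2-SVP. The group sits on C2, and the bond to look at next is the one that C2 makes. How long is C2-C1 in each member? C2-C1 at the transition state of the methyl member, 2.26 Å, is shorter than that bond at the transition state of the bromo member, 2.31 Å. Then the other end of the dipole: how long is O6-C9? O6-C9 at the transition state of the bromo member, 2.26 Å, is longer than that bond at the transition state of the methyl member, 2.19 Å. How evenly do the two bonds form within each member? O6-C9 and C2-C1 are about equally far along at the transition state of the methyl member, and O6-C9 and C2-C1 are about equally far along at the transition state of the bromo member. Where does each saddle point stand on the path? The transition state is early in both members.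

What charge sits on C2, the atom that bears the group? The charge on C2 at the transition state of the bromo member, -0.12 e, is more negative than that at the transition state of the methyl member, 0.06 e. At the other end, O6 and C9 need checking as well: the charge on O6 at the transition state of the methyl member, -0.31 e, is more negative than that at the transition state of the bromo member, -0.28 e, and the charge on C9 at the transition state of the methyl member, -0.14 e, and that at the transition state of the bromo member, -0.14 e, are about the same. Where does the step end, once the ring has closed? The reaction energy in electronic energy between the separate, relaxed molecules of the two sides at ωB97M-V/def2-TZVP//B3LYP-D3(BJ)/def2-SVP in the gas phase for the bromo member, -88.0 kcal/mol, is lower than that for the methyl member, -80.8 kcal/mol.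

Does the barrier go along with the O6-C9 distance at the transition state?

In this pair the lower barrier in electronic energy above the separated molecules at ωB97M-V/def2-TZVP//B3LYP-D3(BJ)/def2-SVP in the gas phase goes with the longer O6-C9 distance at the transition state.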